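The ring of atoms in which the bonds change is what you look for in the step as drawn: `[N-:6]=[N+:8]=[O:4].CC(C)C[CH:1]=[C:3](C)C>>CC(C)C[C@@H:1]1[O:4][N:8]=[N:6][C:3]1(C)C`. The step drawn here, read from left to right, is a 1,3-dipolar cycloaddition of nitrous oxide to an alkene. What do you have on the left? Two separate molecules. One is nitrous oxide, `[N-:6]=[N+:8]=[O:4]`, a chain of three atoms: N6 at one end with a formal negative charge, N8 in the middle with a formal positive charge, and O4 at the other end. The other is `CC(C)C[CH:1]=[C:3](C)C`, an open-chain alkene of eight carbons, with its double bond between C1 and C3. What sits on those two carbons? C3 bears two methyl groups, and C1 bears one hydrogen and an isobutyl group. And on the right? One molecule, `CC(C)C[C@@H:1]1[O:4][N:8]=[N:6][C:3]1(C)C`, a five-membered ring made of O4, N8, N6, C3 and C1. Which bonds are new? Two bonds form: O4-C1 closes on one side of the ring, and N6-C3 closes on the other. What is gone? C1-C3 drops to a single bond, and O4-N8 drops to a single bond. The formal charges on N6 and N8 are gone as well. C1 is a stereocentre in the product, drawn with one configuration. The geometries, the harmonic frequencies and the energies all come from one level, B3LYP-D3(BJ)/def2-SVP in the gas phase; a reaction energy here is the product side's energy less the reactant side's, taken between the separate, relaxed molecules of the two sides; the class is one in which two molecules become one; free energies are for ideal gases at 298.15 K, each species at 1 atm. The correction of this step is +15.3 kcal/mol: its reaction energy is -8.7 kcal/mol in electronic energy and 6.6 kcal/mol in free energy. +13.4 kcal/mol is the entropy term by itself: two freely moving molecules have become one, which trades translation and rotation for vibration; zero-point energy and thermal enthalpy make up the other +1.9 kcal/mol of the correction. Class aside, over 22,021 computed steps in which two molecules become one, none larger than 28 non-hydrogen atoms, the corrections have their median at +18.1 kcal/mol; +16.1 kcal/mol to +19.7 kcal/mol holds four in five; for a step whose class is not counted, that gives: electronic reaction energy plus 18.1 kcal/mol, margin 2.0 kcal/mol. The margin is too narrow for some kinds of joining, though, whose correction is only about 15 kcal/mol. Counting this class alone, 152 steps give a median correction of +14.3 kcal/mol, four in five between +13.6 kcal/mol and +15.3 kcal/mol; this step's own correction lies at the upper end of that range. The finer rule puts the reaction energy in free energy of a further step of the class at its electronic reaction energy plus 14.3 kcal/mol, margin 1.0 kcal/mol, that range's farthest reach from its median; what the margin covers is the correction's spread, not the error of a reaction energy. Here the rule by the count of molecules yields 9.4 kcal/mol and the calculation 6.6 kcal/mol: a gap of 2.8 kcal/mol, outside that rule's margin of 2.0 kcal/mol. By the class's rule the estimate is -8.7 kcal/mol plus 14.3 kcal/mol, or 5.6 kcal/mol: a gap of 1.0 kcal/mol to the computed 6.6 kcal/mol, inside that rule's margin of 1.0 kcal/mol; on this step the class's rule is the closer of the two.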